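What do people mean by "the barrier" of this step, when one saddle point seems to carry several numbers?

Start with the ring of six atoms in which the bonds change, here in the reaction `CC(=O)N[c:7]1o[cH:5][cH:2][cH:6]1.CC(=O)OC[CH:8]=[O:9]>>CC(=O)N[C@@:7]12O[C@@H:5]([CH:2]=[CH:6]1)[C@H:8](COC(C)=O)[O:9]2`. C5, C2, C6 and C7 belong to the five-membered ring that carries the amide group, and C8 and O9 are the aldehyde group of the other partner. As drawn, from left to right, this step is a hetero-Diels-Alder reaction of a diene with a heterodienophile. The bonds C5-C8 and C7-O9 form, C2-C5, C6-C7 and C8-O9 drop to single bonds, and C2-C6 rises to a double bond. The transition state is exo, with acetoxymethyl as the reference group.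

How high is that saddle point? Which kind of energy is meant, and which zero? Unless something else is named, an energy here is an electronic energy at ωB97M-V/def2-TZVP on geometries from B3LYP-D3(BJ)/def2-SVP in the gas phase and a barrier is counted from the separated molecules. The climb comes out as a barrier of 14.7 kcal/mol in electronic energy above the separated molecules at ωB97M-V/def2-TZVP//B3LYP-D3(BJ)/def2-SVP in the gas phase.

Now go through the kinds of energy, one at a time. With zero-point energy in the count, the step shows a barrier of 17.0 kcal/mol in electronic energy with zero-point energy above the separated molecules at ωB97M-V/def2-TZVP//B3LYP-D3(BJ)/def2-SVP in the gas phase. Enthalpy brings a barrier of 15.8 kcal/mol in enthalpy above the separated molecules at ωB97M-V/def2-TZVP//B3LYP-D3(BJ)/def2-SVP in the gas phase. Free energy in its harmonic form stands at a barrier of 32.1 kcal/mol in free energy (harmonic, 1 atm) above the separated molecules at ωB97M-V/def2-TZVP//B3LYP-D3(BJ)/def2-SVP in the gas phase. Treating the low modes after Grimme, the count comes to a barrier of 32.2 kcal/mol in free energy (low modes after Grimme, 1 atm) above the separated molecules at ωB97M-V/def2-TZVP//B3LYP-D3(BJ)/def2-SVP in the gas phase.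

The standard state names the condition at which each species is counted: for dissolved molecules it is a fixed concentration, for a gas a fixed pressure. On the concentration scale the harmonic count comes to a barrier of 30.2 kcal/mol in free energy (harmonic, 1 M) above the separated molecules at ωB97M-V/def2-TZVP//B3LYP-D3(BJ)/def2-SVP in the gas phase. The count with the low modes after Grimme then stands at a barrier of 30.3 kcal/mol in free energy (low modes after Grimme, 1 M) above the separated molecules at ωB97M-V/def2-TZVP//B3LYP-D3(BJ)/def2-SVP in the gas phase.

Up to here the zero has been the separated molecules. The two partners also form a complex, the minimum at the reactant end of the path. From that complex the saddle point stands at a barrier of 26.0 kcal/mol in electronic energy above the complex of the two partners at ωB97M-V/def2-TZVP//B3LYP-D3(BJ)/def2-SVP in the gas phase. The free energy counted from it, with the low modes after Grimme, comes to a barrier of 28.9 kcal/mol in free energy (low modes after Grimme, 1 M) above the complex of the two partners at ωB97M-V/def2-TZVP//B3LYP-D3(BJ)/def2-SVP in the gas phase.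

How far apart do the two zeros lie? Counted from the complex of the two partners the barrier in electronic energy at B3LYP-D3(BJ)/def2-SVP in the gas phase is 16.0 kcal/mol higher than counted from the separated molecules. One caution: in a basis of this size each partner borrows the other's basis functions once the two are close, which lowers the complex and the transition state by a few kcal/mol against the separated molecules (basis-set superposition).

Where does the step lead? The path shows a reaction energy of 15.5 kcal/mol in electronic energy between the minima at the two ends of the path at B3LYP-D3(BJ)/def2-SVP in the gas phase. The step has a reaction energy of 7.1 kcal/mol in electronic energy between the minima at the two ends of the path at ωB97M-V/def2-TZVP//B3LYP-D3(BJ)/def2-SVP in the gas phase.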